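`C[C:8](=O)[C@@H:1](C)N[CH:6]=[C:4](C)C>>C[C:8](=O)[C:4](C)(C)[C@H:6]1N[C@@H:1]1C`

Of the two carbons of the enamine double bond, is it the one attached to nitrogen that is most positive at the transition state of the three places?

As drawn, the starting material `C[C:8](=O)[C@@H:1](C)N[CH:6]=[C:4](C)C` is an amino ketone whose nitrogen also holds a dimethyl-substituted alkene. The product `C[C:8](=O)[C:4](C)(C)[C@H:6]1N[C@@H:1]1C` is an aziridine with the acetyl group on a quaternary carbon beside the ring. C1-C6 forms, C8-C4 forms and C1-C8 breaks.

Reactant end of the path, transition state, product end: in that order, the labelled atoms' IAO charges, at B3LYP-D3(BJ)/def2-SVP, in e: C1 -0.03, -0.11, -0.02; C8 0.36, 0.34, 0.38; C4 -0.05, -0.04, -0.01; C6 -0.07, 0.12, -0.04.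

C6 is the alkene carbon bonded to nitrogen, and in the product it is a ring carbon of the aziridine. In the calculation, of the three places it is at the transition state that C6 is most positive: by 0.19 e against the reactant end of the path, by 0.16 e against the product end.

Once more in the order reactant end of the path, transition state, product end, the bonds that change have these Wiberg orders (IAO basis, at B3LYP-D3(BJ)/def2-SVP): C1-C6 0.00, 0.30, 0.97; C8-C4 0.01, 0.54, 0.93; C1-C8 0.93, 0.47, 0.00; C4-C6 1.74, 1.18, 0.95.

C8 is the carbonyl carbon of the acetyl group, which leaves the carbon next to nitrogen and lands on the dimethyl-bearing alkene carbon C4. C1-C6 is the carbon-carbon bond that closes the three-membered ring. The computed bond orders show that at the transition state C8-C4, which forms, has gone through 58% of its change in bond order, the most among the bonds that form or break, and C1-C6, which forms, through 31%, the least.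

The synchronicity at the transition state is 0.84: it is counted only over the bonds that form or break (C1-C6, C8-C4 and C1-C8), not over those that only change their order, and 1 would mean that all of them have gone through the same share of their change in bond order.

Reactant end of the path, transition state, product end: in that order, the sum of the Wiberg orders of the changing bonds that end at one atom: C6 (C1-C6 and C4-C6): 1.74, 1.48, 1.92, the transition state's the lowest of the three.

Of every 100 labelled carbon and hydrogen atoms, in the steps computed for this set as this one was, that have two or more changing bonds and are more positive at the transition state than at either end of the path, the sum of these bonds' orders is lowest at the transition state, by 0.10 or more against both ends, in 84, neither lowest nor highest by that much in 15, and highest in 1; C6 is one of the 84 with the lowest sum at the transition state.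

The reacting atoms C1, C8, C4 and C6 form a ring of four atoms at the transition state. For this acetyl transfer with closure of the aziridine the calculation gives a barrier in electronic energy above the minimum at the reactant end of the path at ωB97M-V/def2-TZVP//B3LYP-D3(BJ)/def2-SVP in the gas phase that comes to 76.5 kcal/mol.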